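Two bonds have to be made in `N#CC/[CH:1]=[S+:9]/[O-:2].C[C:6]#[C:3]c1ccoc1>>C[C:6]1=[C:3](c2ccoc2)[C@@H:1](CC#N)[S:9][O:2]1`: C1-C3 forms and O2-C6 forms. Of the bonds already present, C1-S9 drops to a single bond and C3-C6 drops to a double bond, and no bond breaks outright. One partner, `N#CC/[CH:1]=[S+:9]/[O-:2]`, holds an open chain of three atoms: C1 is doubly bonded to S9, S9 bears a formal positive charge, and O2, singly bonded to S9, bears a formal negative charge. C1 also holds one hydrogen and a cyanomethyl group. The two ends of this chain are therefore a carbon and an oxygen. The other partner, `C[C:6]#[C:3]c1ccoc1`, is an internal alkyne: C6 carries a methyl group, and C3 carries a furan ring, joined through a ring carbon that has no bond to the ring oxygen.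

Which end of the chain goes to which alkyne carbon? The product `C[C:6]1=[C:3](c2ccoc2)[C@@H:1](CC#N)[S:9][O:2]1` gives the answer as drawn: C1 is bonded to C3, the carbon with the furan ring, and O2 is bonded to C6, the carbon with the methyl group. The drawn ring of five atoms runs through C1, C3, C6, O2 and S9. In that ring S9 and O2 carry no formal charge, and C1 is a stereocentre holding hydrogen and the cyanomethyl group. The furan ring and the cyano group keep all their bonds. The whole change passes through one saddle point, where the reacting atoms form a ring of five atoms.

Energies are electronic, at B3LYP-D3(BJ)/def2-SVP; the barrier is counted from the complex of the two partners; each number in a solvent rests on single points at the gas-phase geometries and is set against the gas phase; 0.5 kcal/mol or less counts as about the same. The calculation gives the step a barrier of 20.3 kcal/mol in the gas phase. The conductor-like model raises the barrier by 1.5 kcal/mol in acetonitrile and raises it by 0.8 kcal/mol in toluene. SMD raises the barrier by 1.1 kcal/mol in acetonitrile and raises it by 0.4 kcal/mol in toluene: the second counts as about the same as in the gas phase. The conductor-like model and SMD lie within 0.5 kcal/mol of each other in the barrier, for each solvent. By charge is meant the IAO charge. The labelled atoms are C1, the carbon bearing the cyanomethyl group, S9 and O2, the sulfur and oxygen of the same partner, and C3 and C6, the two alkyne carbons; at them C1-C3 and O2-C6 form, C1-S9 drops to a single bond, C3-C6 drops to a double bond, and S9-O2, drawn single on both sides, changes in its computed bond order. At the transition state the labelled atoms bear 0.35 e less charge, signs aside, than at the reactant end of the path. Take 100 steps computed alike whose labelled atoms bear over 0.10 e less charge, signs aside, at the transition state: acetonitrile in the conductor-like model lowers the barrier in 31 of them, leaves it about the same in 35 and raises it in 34; this step is among the 34 with the higher barrier; in SMD acetonitrile raises this step's barrier.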